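The bonds to be made and broken can be read from `N#Cc1cccc([CH2:1][C:2](=[O:4])[N-:8][Cl:3])c1>>N#Cc1cccc([CH2:1][N:8]=[C:2]=[O:4])c1.[Cl-:3]`. C1-N8 forms, while C1-C2 and N8-Cl3 break. The methylene carbon C1 moves from C2 to N8, and Cl3 departs as a halide ion. C2-N8 rises to a double bond, and C2 stays bonded to O4. The negative charge stands on N8 on the left and on Cl3 on the right. The ring and its cyano group are drawn alike on both sides.

As drawn, from left to right, this step is a Hofmann rearrangement of an N-haloamide anion to an isocyanate and a halide ion.

What is open is easily put. How high is the saddle point between these two sides? Does one number say it? How far does the figure move from one kind of energy to the next? And where does the step end?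

The starting figure needs a convention. Unless something else is named, an energy here is an electronic energy at ωB97M-V/def2-TZVP on geometries from B3LYP-D3(BJ)/ma-def2-SVP (with p functions on hydrogen) in a conductor-like polarizable continuum model of water, and a barrier is counted from the minimum at the reactant end of the path; the geometries were optimised in that medium too. On this convention the calculation finds a barrier in electronic energy above the minimum at the reactant end of the path at ωB97M-V/def2-TZVP//B3LYP-D3(BJ)/ma-def2-SVP (with p functions on hydrogen) in a conductor-like polarizable continuum model of water that comes to 22.3 kcal/mol. This is the bare figure from which everything below starts.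

What happens once the nuclei are allowed to vibrate? Zero-point energy is the vibrational energy that a molecule retains even in its lowest state. With this term in place, the step has a barrier in electronic energy with zero-point energy above the minimum at the reactant end of the path at ωB97M-V/def2-TZVP//B3LYP-D3(BJ)/ma-def2-SVP (with p functions on hydrogen) in a conductor-like polarizable continuum model of water that comes to 20.5 kcal/mol. Seen as a shift, going from electronic energy to electronic energy with zero-point energy at B3LYP-D3(BJ)/ma-def2-SVP (with p functions on hydrogen) in a conductor-like polarizable continuum model of water lowers the barrier, counted from the minimum at the reactant end of the path, by 1.8 kcal/mol.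

What does enthalpy make of the same saddle point? The step shows a barrier in enthalpy above the minimum at the reactant end of the path at ωB97M-V/def2-TZVP//B3LYP-D3(BJ)/ma-def2-SVP (with p functions on hydrogen) in a conductor-like polarizable continuum model of water that comes to 20.8 kcal/mol. Seen as a shift, going from electronic energy to enthalpy at B3LYP-D3(BJ)/ma-def2-SVP (with p functions on hydrogen) in a conductor-like polarizable continuum model of water lowers the barrier, counted from the minimum at the reactant end of the path, by 1.5 kcal/mol.

And free energy, the figure quoted most often for a rate? The harmonic treatment comes next, and for this saddle point it yields a barrier in free energy (harmonic, 1 atm) above the minimum at the reactant end of the path at ωB97M-V/def2-TZVP//B3LYP-D3(BJ)/ma-def2-SVP (with p functions on hydrogen) in a conductor-like polarizable continuum model of water that comes to 20.5 kcal/mol. Going from electronic energy to free energy (harmonic, 1 atm) at B3LYP-D3(BJ)/ma-def2-SVP (with p functions on hydrogen) in a conductor-like polarizable continuum model of water lowers the barrier, counted from the minimum at the reactant end of the path, by 1.8 kcal/mol.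

How much depends on the softest vibrations? Swapping the treatment of those modes produces a barrier in free energy (low modes after Grimme, 1 atm) above the minimum at the reactant end of the path at ωB97M-V/def2-TZVP//B3LYP-D3(BJ)/ma-def2-SVP (with p functions on hydrogen) in a conductor-like polarizable continuum model of water that comes to 20.2 kcal/mol.

One choice remains for the barrier: does the standard state move the number? The harmonic treatment at the other standard state stands at a barrier in free energy (harmonic, 1 M) above the minimum at the reactant end of the path at ωB97M-V/def2-TZVP//B3LYP-D3(BJ)/ma-def2-SVP (with p functions on hydrogen) in a conductor-like polarizable continuum model of water that comes to 20.5 kcal/mol. The treatment with the low modes stands at a barrier in free energy (low modes after Grimme, 1 M) above the minimum at the reactant end of the path at ωB97M-V/def2-TZVP//B3LYP-D3(BJ)/ma-def2-SVP (with p functions on hydrogen) in a conductor-like polarizable continuum model of water that comes to 20.2 kcal/mol.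

Where does the step lead? The right-hand side holds `N#Cc1cccc(CN=C=O)c1`, with the cyano group intact, beside `[Cl-]`. The path ends with a -34.4 kcal/mol reaction energy in electronic energy between the minima at the two ends of the path at ωB97M-V/def2-TZVP//B3LYP-D3(BJ)/ma-def2-SVP (with p functions on hydrogen) in a conductor-like polarizable continuum model of water. The same path shows a -42.0 kcal/mol reaction energy in electronic energy between the minima at the two ends of the path at B3LYP-D3(BJ)/ma-def2-SVP (with p functions on hydrogen) in a conductor-like polarizable continuum model of water.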